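`CO[C:8]1=[N:5][C@H:6](COC(C)=O)[CH2:2]1>>CO[C:8](/[N:5]=[CH:6]/COC(C)=O)=[CH2:2]`

`CO[C:8]1=[N:5][C@H:6](C2OCCO2)[CH2:2]1>>CO[C:8](/[N:5]=[CH:6]/C1OCCO1)=[CH2:2]`

The two reactions drawn here belong to one class: read from left to right, each is a four-electron ring opening of a 1-azetine.

The acetoxymethyl member and the 1,3-dioxolan-2-yl member share one ring and one set of bond changes. The ring has four atoms: C8, N5, C6 and C2. C8 carries a methoxy group and is double-bonded to N5, C2 is a methylene, and C6 holds one hydrogen and the group that varies. In each reaction, C2-C6 breaks, and that opens the ring. No new link forms between atoms that were apart. C2-C8 rises to a double bond, N5-C6 rises to a double bond, and C8-N5 drops to a single bond. The group on C6 is what differs. In the acetoxymethyl member it is a methylene carrying the oxygen of an acetate ester. In the 1,3-dioxolan-2-yl member it is a five-membered ring with two oxygens, joined to C6 through the carbon between those oxygens. Each group sits directly on a reacting atom, at one end of the bond that breaks. Each product is an open chain, with a terminal methylene at C2 on one end and C6, with its hydrogen and its group, on the other. The methoxy group stays on C8.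

No lower barrier is named where the two lie within 1.0 kcal/mol; one set of geometries, from the gas phase, serves both media; both members' barriers are counted from the reactant at its lowest located minimum; the barriers are given in electronic energy, all of them at B3LYP-D3(BJ)/def2-SVP.

The acetoxymethyl member comes to a barrier of 35.7 kcal/mol in the gas phase, the 1,3-dioxolan-2-yl member to one of 38.1 kcal/mol: the acetoxymethyl member has the lower barrier, by 2.4 kcal/mol.

For the acetoxymethyl member the barrier in a conductor-like polarizable continuum model of acetonitrile is 36.0 kcal/mol, for the 1,3-dioxolan-2-yl member it is 38.0 kcal/mol: the acetoxymethyl member has the lower barrier, by 2.0 kcal/mol.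

From the gas phase to the conductor-like model of acetonitrile the acetoxymethyl member's barrier moves by +0.3 kcal/mol and the 1,3-dioxolan-2-yl member's by -0.1 kcal/mol; the 1,3-dioxolan-2-yl member's barrier less the acetoxymethyl member's makes a gap of +2.4 kcal/mol before the change and of +2.0 kcal/mol after, a move of 0.4 kcal/mol.

Among 399 counted pairs that 336 reactions of the class form, barriers move by 0.4 kcal/mol in the median, gaps by 0.4 kcal/mol, each taken without its sign; in eight of ten pairs the gap moves by 0.9 kcal/mol at most; the order that is called in the gas phase, in 266 pairs, stands in the conductor-like model of acetonitrile in 248, is turned round in none and is too close to call in 18; the count takes in this pair too.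

With a further pair of the class in view, the gap in the gas phase carries over to the conductor-like model of acetonitrile as it is, within 0.9 kcal/mol in eight cases of ten; the barriers themselves move no further in this class: 0.4 kcal/mol in the median against 0.4 kcal/mol; how true the continuum model is lies outside these numbers.

This pair's own move of the gap, 0.4 kcal/mol, lies within the 0.9 kcal/mol that covers eight cases of ten; the acetoxymethyl member has the lower barrier in the gas phase and in the conductor-like model of acetonitrile alike: the order holds.

How often such an estimate holds was counted on some computed cases of the class; for further cases it may hold less often.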